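Bonds to make and break, read off the labels in `O=[C:2]=[CH:3]Cl.CCO[CH:5]=[CH2:9]>>CCO[C@@H:5]1[C:2](=O)[C@@H:3](Cl)[CH2:9]1`: C3-C9 and C2-C5 form, C3-C2 drops to a single bond, and C5-C9 drops to a single bond. As drawn, from left to right, this step is a [2+2] cycloaddition of a ketene with an alkene to a cyclobutanone. The ketene is `O=[C:2]=[CH:3]Cl`, chloroketene: C2 is its central carbon, double-bonded to the oxygen as well as to C3, and C3 carries one chlorine and one hydrogen. The alkene is `[CH2:9]=[CH:5]OCC`, ethyl vinyl ether: C5 carries the ethoxy oxygen and one hydrogen, and C9 is the methylene end. In the product `CCO[C@H:5]1[CH2:9][C@H:3](Cl)[C:2]1=O`, the four-membered ring runs C2, C3, C9, C5, with C2 now the ketone carbon between C3 and C5, and C3 and C5 are now stereocentres. As its zero a barrier has the separated molecules; every barrier here is an electronic energy at B3LYP-D3(BJ)/def2-SVP; the geometries are those optimised in the gas phase, and a solvent model enters by single-point energies on them. This step's barrier stands at 16.3 kcal/mol in the gas phase and at 14.7 kcal/mol in a conductor-like polarizable continuum model of toluene, a shift of -1.6 kcal/mol with the change of medium. Across the 79 steps counted in this class, a median shift of -1.7 kcal/mol is found, and a span of -3.1 kcal/mol to -0.9 kcal/mol for eight of ten; this step is one of the counted; it lies within that span. Where a further step of this class comes in, take 1.7 kcal/mol off its barrier in the gas phase to estimate the one in the conductor-like model of toluene; the margin on that is 1.4 kcal/mol, the farthest that the span runs from its median; no error of a continuum model is in that margin, only the spread of the shift; at 1.4 kcal/mol the margin is over half of the median's 1.7 kcal/mol: the rule says which way the barrier shifts rather than how far. With this step's own numbers the rule reads 16.3 kcal/mol less 1.7 kcal/mol, or 14.6 kcal/mol; the barrier computed in the conductor-like model of toluene is 14.7 kcal/mol, so that 0.1 kcal/mol lies between the two, inside the margin; with nothing taken off the gap would be 1.6 kcal/mol.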